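`COC(=O)O[C:5]1=[C:9](C)[CH2:6][S:7](=O)(=O)[CH2:3]1`

Let us put the bonds on the board. C6-S7 breaks and C3-S7 breaks. C6-C9 rises to a double bond, C5-C3 rises to a double bond, and C9-C5 drops to a single bond. We start from `COC(=O)O[C:5]1=[C:9](C)[CH2:6][S:7](=O)(=O)[CH2:3]1`, a five-membered ring in which S7 carries two oxygens and is joined to the methylene carbons C3 and C6. C5 and C9 share the ring double bond; C5 bears the oxygen of the carbonate group and C9 bears a methyl group. The ring opens to the diene `C=C(C)C(=C)OC(=O)OC`, and `O=S=O` leaves.

The saddle point and the minima on both sides are optimised at B3LYP-D3(BJ)/def2-SVP, and every other level here is a single point on those geometries. So we have three questions for the board. How high is the barrier at each level? What is the reaction energy at each? And how far does each single point stand from the level of the optimisation?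

Barriers are counted from the reactant at its lowest located minimum; unless something else is named they are given in electronic energy, in the gas phase, at B3LYP-D3(BJ)/def2-SVP. We begin at the level of the optimisation, where the calculation gives a 21.3 kcal/mol barrier in electronic energy above the reactant at its lowest located minimum at B3LYP-D3(BJ)/def2-SVP in the gas phase. Now we go through the single points, one name after another. Two of them have names that open as the name of the optimisation level does, and they differ in basis set. The first has a 24.4 kcal/mol barrier in electronic energy above the reactant at its lowest located minimum at B3LYP/6-31G(d)//B3LYP-D3(BJ)/def2-SVP in the gas phase. The second has a 26.8 kcal/mol barrier in electronic energy above the reactant at its lowest located minimum at B3LYP-D3(BJ)/def2-TZVP//B3LYP-D3(BJ)/def2-SVP in the gas phase. We keep that basis set and change the name in front, and for this saddle point we write down a 33.6 kcal/mol barrier in electronic energy above the reactant at its lowest located minimum at M06-2X/def2-TZVP//B3LYP-D3(BJ)/def2-SVP in the gas phase. The next name on that basis set brings a 34.5 kcal/mol barrier in electronic energy above the reactant at its lowest located minimum at PBE0-D3(BJ)/def2-TZVP//B3LYP-D3(BJ)/def2-SVP in the gas phase. One level remains, and it returns to the basis set of the optimisation. It comes with a 30.2 kcal/mol barrier in electronic energy above the reactant at its lowest located minimum at ωB97X-D/def2-SVP//B3LYP-D3(BJ)/def2-SVP in the gas phase.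

Now the other end of the step: how do the products stand against the reactant? The level of the optimisation has a reaction energy in electronic energy between the separate, relaxed molecules of the two sides at B3LYP-D3(BJ)/def2-SVP in the gas phase that comes to 8.6 kcal/mol. Taking the names in the same order, the calculation finds a reaction energy in electronic energy between the separate, relaxed molecules of the two sides at B3LYP/6-31G(d)//B3LYP-D3(BJ)/def2-SVP in the gas phase that comes to 6.7 kcal/mol. Next comes a reaction energy in electronic energy between the separate, relaxed molecules of the two sides at B3LYP-D3(BJ)/def2-TZVP//B3LYP-D3(BJ)/def2-SVP in the gas phase that comes to 14.7 kcal/mol. Then we note a reaction energy in electronic energy between the separate, relaxed molecules of the two sides at M06-2X/def2-TZVP//B3LYP-D3(BJ)/def2-SVP in the gas phase that comes to 18.0 kcal/mol. The following entry is a reaction energy in electronic energy between the separate, relaxed molecules of the two sides at PBE0-D3(BJ)/def2-TZVP//B3LYP-D3(BJ)/def2-SVP in the gas phase that comes to 27.1 kcal/mol. The board closes this column with a reaction energy in electronic energy between the separate, relaxed molecules of the two sides at ωB97X-D/def2-SVP//B3LYP-D3(BJ)/def2-SVP in the gas phase that comes to 13.3 kcal/mol.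

That leaves the third question, and we keep the order on the board. Going from B3LYP-D3(BJ)/def2-SVP to B3LYP/6-31G(d)//B3LYP-D3(BJ)/def2-SVP, in electronic energy in the gas phase, raises the barrier, counted from the reactant at its lowest located minimum, by 3.1 kcal/mol. For the second of those names, going from B3LYP-D3(BJ)/def2-SVP to B3LYP-D3(BJ)/def2-TZVP//B3LYP-D3(BJ)/def2-SVP, in electronic energy in the gas phase, raises the barrier, counted from the reactant at its lowest located minimum, by 5.6 kcal/mol. Turning to the name in front, going from B3LYP-D3(BJ)/def2-SVP to M06-2X/def2-TZVP//B3LYP-D3(BJ)/def2-SVP, in electronic energy in the gas phase, raises the barrier, counted from the reactant at its lowest located minimum, by 12.3 kcal/mol. For the next name on that basis set, going from B3LYP-D3(BJ)/def2-SVP to PBE0-D3(BJ)/def2-TZVP//B3LYP-D3(BJ)/def2-SVP, in electronic energy in the gas phase, raises the barrier, counted from the reactant at its lowest located minimum, by 13.3 kcal/mol. And for the level that remains, going from B3LYP-D3(BJ)/def2-SVP to ωB97X-D/def2-SVP//B3LYP-D3(BJ)/def2-SVP, in electronic energy in the gas phase, raises the barrier, counted from the reactant at its lowest located minimum, by 8.9 kcal/mol.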